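The bonds to make and break in `CCC[C:1]#[N+:2][CH-:4][C:8](C#N)=[CH2:3]>>CCC[C:1]1=[N:2][CH:4]=[C:8](C#N)[CH2:3]1`: C1-C3 forms, and nothing is drawn as breaking. The other drawn changes are changes of bond type. C8-C3 drops to a single bond. C4-C8 rises to a double bond. C1-N2 is drawn triple on the left and double on the right. C4-N2 is drawn single on both sides.

Reading the left side atom by atom: C1 holds the propyl chain and has its triple bond to N2, N2 carries the formal plus, C4 carries the formal minus and one hydrogen, C8 holds the cyano group, and C3 is a methylene end doubly bonded to C8. C1 and C3 stand at the two ends of the chain that runs through N2, C4 and C8, so joining them closes a ring. The product as drawn has a five-membered ring. On the right side the formal charges are gone, C4 still has its one hydrogen and C3 has two hydrogens. The propyl chain and the cyano group are drawn alike on both sides.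

The step drawn here, read from left to right, is a 1,5-electrocyclisation of a C-vinyl nitrile ylide.

Some ground rules for these notes before any numbers: unless something else is named, barriers are counted from the minimum at the reactant end of the path and given in electronic energy, in the gas phase, at B3LYP-D3(BJ)/def2-SVP. Also, by bond order is meant the Wiberg bond order in the IAO basis, by charge the IAO charge.

The bond to watch along the path is C1-C3, with C1 and C3 as the atoms to keep an eye on. 25% of the way along the stretch of the path in which the bonds change, the electronic energy at B3LYP-D3(BJ)/def2-SVP in the gas phase lies 11.8 kcal/mol above the minimum at the reactant end of the path; C1-C3 measures 2.52 Å (bond order 0.27).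

Where does the transition state lie? The transition state is reached at 31% of the stretch of the path in which the bonds change.

How far has C1-C3 come by then, judged by its bond order? Early or late is judged here by the bond order: the forming bond has come 25% of its way at the transition state (early under 40%, late over 60%), which makes it early; the place on the way, in per cent of the stretch, is a second measure.

How high is the climb to that saddle point? The calculation gives a barrier that comes to 12.1 kcal/mol above the minimum at the reactant end of the path, in electronic energy at B3LYP-D3(BJ)/def2-SVP in the gas phase. Beside it stands a barrier that comes to 9.4 kcal/mol above the minimum at the reactant end of the path, in electronic energy at ωB97M-V/def2-TZVP//B3LYP-D3(BJ)/def2-SVP in the gas phase.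

The path runs in one stage.

At which place on the stretch does C1-C3 pass the middle of its change? C1-C3 reaches half of its change at 50% of the stretch of the path in which the bonds change.

Then C1 and C3 are the atoms to look at again. 77% of the way along the stretch of the path in which the bonds change, the electronic energy at B3LYP-D3(BJ)/def2-SVP in the gas phase lies 11.8 kcal/mol below the minimum at the reactant end of the path; C1-C3 measures 1.91 Å (bond order 0.83).

At 77% of that stretch the path is not yet at its end: the energy there lies 32.0 kcal/mol above the minimum at the product end of the path. The step as drawn comes with a reaction energy that comes to -43.8 kcal/mol between the minima at the two ends of the path, in electronic energy at B3LYP-D3(BJ)/def2-SVP in the gas phase. This step's reaction energy is better taken from ωB97M-V/def2-TZVP, which on the same geometries gives -52.1 kcal/mol.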